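The bonds to be made and broken stand in `N#[C:4][CH2:1]/[N:6]=[N:5]/N>>N#[C:4][N:5](N)[N:6]=[CH2:1]`: N5-C4 forms, and C1-C4 breaks. Its class: steps of two public data sets, computed anew, in which bonds between the same elements form, break and change their order in the same pattern.

What is the reactant? It is a neutral open chain of six heavy atoms, and no formal charge stands on any atom. The chain runs from the cyano group, whose carbon is C4, through the methylene carbon C1 to N6, then to N5, and it ends in an amino group on N5.

What sits at the reacting atoms? C1 bears two hydrogens and is bonded to C4 and N6. C4 is bonded to C1 and holds its own nitrogen by a triple bond. N6 bears no hydrogen and is joined to N5 by a double bond. N5 bears the amino group and no hydrogen. C4 and N5 stand three bonds apart along the chain, by way of C1 and N6.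

Which other bonds change? Two bonds keep their atoms and change their order. C1-N6 rises to a double bond. N5-N6 drops to a single bond.

What stays as it is? The triple bond of the cyano group stands on both sides as drawn. Every hydrogen stays on the atom that bears it in the reactant. The two structures hold the same atoms, so reactant and product are isomers.

What is new in the product? N5 now bears the cyano group, the amino group and N6, all by single bonds. C1 is a methylene end, doubly bonded to N6. C1 and C4 now stand three bonds apart.

Which atoms meet at the saddle point? There the reacting atoms C1, C4, N5 and N6 form a ring of four atoms.

Gas phase, electronic energies, barriers from the minimum at the reactant end of the path; the geometries come from B3LYP-D3(BJ)/def2-SVP. -0.4 kcal/mol: by so much this step's barrier moves from M06-2X/def2-TZVP, 77.1 kcal/mol, to ωB97M-V/def2-TZVP, 76.7 kcal/mol. The class's own record, 30 steps computed alike: a median move of -0.2 kcal/mol, eight of ten from -0.7 kcal/mol to +0.5 kcal/mol: this step lies inside that span. Between M06-2X/def2-TZVP and ωB97M-V/def2-TZVP the class's median move is small, -0.2 kcal/mol: on a next step of this class computed alike it is the allowance that counts: 0.7 kcal/mol around the barrier at M06-2X/def2-TZVP with the median added, as in eight of ten or more of these steps. For this step the sum is 76.9 kcal/mol and the barrier at ωB97M-V/def2-TZVP 76.7 kcal/mol: 0.2 kcal/mol apart, within the allowance; without the median added the miss is 0.4 kcal/mol; this step is one of the 30 steps counted.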